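`[cH:5]1[c:3]([c:9]2[cH:8]cccc2nc1)-[c:11]1[c:4](-[c:7]2[c:10](cccc2)OC)[n:6]c([s:2]1)N`

Start with what flanks the bond C11-C3, which joins a thiazole carrying an amino group to a quinoline: `[cH:5]1[c:3]([c:9]2[cH:8]cccc2nc1)-[c:11]1[c:4](-[c:7]2[c:10](cccc2)OC)[n:6]c([s:2]1)N`. Next to the axis, S2 is bare, C4 bears an aryl ring, C5 bears a hydrogen and C9 belongs to a fused ring. Around the thiazole the atoms run C11, S2, the carbon with the amino group, N6 and C4. The aryl ring on C4 is a phenyl, joined through C7-C4, with a methoxy group on C10. On the quinoline, C5 and C9 flank C3, and H8 sits on the carbon beside C9. No bond forms or breaks: this is a biaryl-type turn through the plane. The drawing leaves several questions open. How do the ring planes sit at each stage of the turn? Which atoms meet as they pass? Does the phenyl on C4 join in, and does the bond C11-C3 itself respond? What does the passage cost? OrbMol v2 (a neural network potential) gave both energies and geometries. Take the passage first. In the flat form C4 lines up with C5, and S2 with C9. The passage with C4 facing C9 was not computed. Now read the shape along the path. The angle between the two ring planes reads 2° at the top, against about 60° at the outset and about 60° at the finish. The torsion C4-C11-C3-C9 is -177° at the top. Where C4 passes C5, the nearest approach is C7···H5 at 2.23 Å. Where S2 passes C9, S2···H8 closes to 2.27 Å at the top. C7-C4 turns as well on the way. C11-C3 passes from 1.47 Å through 1.48 Å at the top to 1.47 Å. The angle S2-C11-C3 runs from 122° at the outset to 124° at the top and to 123° at the finish. Those are the geometries, and the energies come next. The scale is gas-phase electronic energy, from the starting form. The path from the outset to the top carries a barrier of 10.9 kcal/mol. The barrier is that of one starting conformer. The step ends 3.3 kcal/mol above its start, and that leaves 7.6 kcal/mol for the reverse step. The potential imitates ωB97M-V/def2-TZVPD.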